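Here is today's problem. Take the step `C=N[N:9](N)[O:1][CH2:7]C>>C=N[N+:9](N)([O-:1])[CH2:7]C`, in which the reactant `C=NN(N)OCC` gives the single product `C=N[N+](N)([O-])CC`. Unless something else is named, an energy here is an electronic energy at B3LYP-D3/TZVP in the gas phase, and a barrier is counted from the reactant as the data set optimised it on its own. The energies are the RGD1 data set's own, at B3LYP-D3/TZVP; the set assigned the saddle point to this reaction with a trained classifier and reports no path followed from it at a DFT level; bond orders and charges are ours, at B3LYP-D3(BJ)/def2-SVP on the data set's geometries. How high is the barrier, and where between the two sides does the transition state stand?

Now the solution, and you begin with the drawn structures. In the reactant the methylene carbon C7 of the ethyl group is bonded to the oxygen O1, and O1 is bonded to the nitrogen N9. N9 also carries an amino group and the nitrogen of the methylene imine unit. In the product C7 is bonded to N9, which is drawn with a positive formal charge, and O1 is drawn with a negative formal charge, held by N9 alone. Which bonds change, then? Just two. C7-N9 forms. C7-O1 breaks. The bond between O1 and N9 is drawn single on both sides, so the ethyl group changes its partner from one atom to the neighbouring atom.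

What kind of transition state does that ask for? C7, O1 and N9 are the reacting atoms, and they make a ring of three. How close is C7 to each partner there? The calculation gives C7-N9 at 1.93 Å and C7-O1 at 1.98 Å at the transition state.

How much bonding do these distances carry? You need a convention for that: bond orders are Wiberg bond orders in the IAO basis and charges are IAO charges, at B3LYP-D3(BJ)/def2-SVP on the data set's geometries. The saddle point has C7-N9 with a bond order of 0.39 at the transition state and C7-O1 with a bond order of 0.36. Set against each bond's own change between the two sides, C7-N9 stands at 43% of its change in bond order, and C7-O1 stands at 67% of its change in bond order. Which of the two has come further? At the transition state, C7-O1 is further along than C7-N9. On the average of the two, the two forming and breaking bonds have made 55% of their change in bond order on average at the transition state, and the transition state is central.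

Where does the charge sit on the three ring atoms? The calculation finds N9 with a charge of 0.20 e at the transition state, C7 with a charge of 0.01 e and O1 with a charge of -0.58 e.

Now the energies. How high is the climb? The calculation gives a barrier in electronic energy at B3LYP-D3/TZVP in the gas phase (above the reactant as the data set optimised it on its own) that comes to 73.5 kcal/mol. How do the two sides compare? It gives a reaction energy of 7.0 kcal/mol in electronic energy at B3LYP-D3/TZVP in the gas phase (between the molecules of the two sides, each as the data set optimised it on its own). And the way back? For that direction it gives a 66.5 kcal/mol reverse barrier in electronic energy at B3LYP-D3/TZVP in the gas phase (above the product as the data set optimised it on its own).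

Answer: a barrier of 73.5 kcal/mol in electronic energy at B3LYP-D3/TZVP in the gas phase (above the reactant as the data set optimised it on its own); a central transition state.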